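How high is the barrier when an aromatic ring has to swing past its neighbour, and what can you read from the drawing before any energy appears? Let us look at the drawings. Here is `[c:8]1([cH:6]ccc(F)[c:2]1[F:1])-[c:9]1[c:3]2[cH:7]cc(OCC(O)=O)c(Cl)c2o[n:4]1`, molecule A, and here is `c1([C@@H]2S[C@H](C)C(=O)[NH:13][c:14]3c2c(C)[n:10][n:17]3-[c:11]2[c:15](ccc[cH:12]2)F)ccc(Oc2ccccc2)cc1`, molecule B. The neural network potential OrbMol v2 produced both geometries and energies.

Begin with what is alike. In each the step is the passage of two joined aromatic rings through one plane. Each axis joins a five-membered aromatic ring, itself fused to a further ring, to a benzene ring carrying fluorine.

Now the differences. In molecule A the axis leaves a carbon, C9, in a ring holding oxygen and nitrogen, and that ring is fused to a benzene ring with a chlorine and an oxyacetic acid chain. Its outer ring carries fluorines on neighbouring carbons. In molecule B the axis leaves a nitrogen, N17, in a ring holding a pair of nitrogens and a methyl group, and that ring is fused to a seven-membered ring with sulfur and an amide. Its outer ring carries a single fluorine.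

Take molecule A first, and notice that H7 sits on the ring carbon beside C3. Around C9-C8 of molecule A, N4 is bare, C3 belongs to a fused ring, C6 bears a hydrogen and C2 bears a fluorine. Going through the plane brings C3 of molecule A past C6 and N4 past C2. The twist of one ring against the other of molecule A goes from about 45° before the turn to 0° in the transition structure and to about 45° after the turn. At the saddle point, where C3 of molecule A meets C6, H7···H6 is down to 1.90 Å. At the transition state, where N4 of molecule A meets C2, N4···F1 is down to 2.62 Å. What does the turn cost? Energies are gas-phase electronic energy, counted from the starting minimum. The computation yields a climb of 2.7 kcal/mol to the saddle point for molecule A. A single starting conformer stands behind each barrier. End minus start of molecule A is 0.0 kcal/mol, too little to call one the lower.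

Turn to molecule B, where H13 sits on the amide nitrogen bonded to C14. Of the four atoms beside the axis of molecule B, N10 is bare, C14 belongs to a fused ring, C12 bears a hydrogen and C15 bears a fluorine. Going through the plane brings C14 of molecule B past C12 and N10 past C15. The twist of one ring against the other of molecule B reads 3° at the transition state, against about 55° before the turn and about 70° after the turn. Where C14 of molecule B passes C12, the nearest approach is H13···H12 at 2.17 Å. Here the calculation gives a saddle point 8.0 kcal/mol above the start for molecule B. The step of molecule B ends 1.7 kcal/mol above its start.

How do the two compare? The barrier of molecule B is 5.3 kcal/mol higher than that of molecule A. Look back at the drawings: the seven-membered ring belongs to molecule B alone, the chlorine and the acid chain to molecule A alone. These are different molecules, so a gap in barrier need not come from the axis alone. What stands behind these figures? The potential imitates ωB97M-V in def2-TZVPD. And what about the path taken? Each molecule has one located transition state here, and more may exist.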